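The reactant end of the path holds two partners, and the labelled reaction is `C=C[N:3]=[N+:9]=[N-:8].COC(=O)C[C:7]#[CH:4]>>C=C[n:3]1[n:9][n:8][c:7](CC(=O)OC)[cH:4]1`. One partner, `C=C[N:3]=[N+:9]=[N-:8]`, contains a chain of three nitrogen atoms: N3 carries a vinyl group, N9 in the middle bears the formal positive charge, and N8 at the terminus bears the formal negative charge. The other partner, `[CH:4]#[C:7]CC(=O)OC`, has a carbon-carbon triple bond between C7 and C4. C4 is the terminal carbon of that triple bond and carries a hydrogen, while C7 carries a methylene group that leads on to a methyl ester.

The step drawn here, read from left to right, is a 1,3-dipolar cycloaddition of an azide to an alkyne.

The drawn product, `C=C[n:3]1[cH:4][c:7](CC(=O)OC)[n:8][n:9]1`, shows what has to change. Every atom of both partners is found in it. Two bonds form, N3-C4 and N8-C7. N9 takes on no new partner, and C4 keeps its hydrogen. The three nitrogen atoms stay linked in a chain, and C4 and C7 stay joined to each other, now through a ring bond in place of the triple bond. The drawn product has a five-membered ring. The vinyl group stays on N3 and the side chain with the ester group stays on C7, so the two substituents stand on ring atoms separated by C4.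

Throughout, energies are given in electronic energy at B3LYP-D3(BJ)/def2-SVP in the gas phase and a barrier is counted from the complex of the two partners, unless something else is named. Likewise, bond orders are Wiberg bond orders in the IAO basis.

The atoms to follow are N3 with C4 and N8 with C7. How far apart do these pairs stand at the opening of the stretch in which the bonds change? 2% into the stretch of the path in which the bonds change, the electronic energy at B3LYP-D3(BJ)/def2-SVP in the gas phase stands at 15.3 kcal/mol above the complex of the two partners; N3-C4 is 2.46 Å long (bond order 0.07), N8-C7 is 2.58 Å long (0.06).

Where does the transition state lie on that stretch? The transition state lies at 32% of the stretch of the path in which the bonds change. How far have the two forming bonds come there? Early or late is judged here by the bond orders: on average the two forming bonds have come 22% of their way at the transition state (early under 40%, late over 60%), which makes it early; the place on the way, in per cent of the stretch, is a second measure. How high is the transition state? The calculation puts there a barrier that comes to 20.7 kcal/mol in electronic energy above the complex of the two partners at B3LYP-D3(BJ)/def2-SVP in the gas phase, and beside it stands a barrier that comes to 24.8 kcal/mol in electronic energy above the complex of the two partners at ωB97M-V/def2-TZVP//B3LYP-D3(BJ)/def2-SVP in the gas phase.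

The path has a single stage.

What lengths and bond orders do N3-C4 and N8-C7 reach on the product side of the transition state? 74% into the stretch of the path in which the bonds change, the electronic energy at B3LYP-D3(BJ)/def2-SVP in the gas phase stands at 10.5 kcal/mol below the complex of the two partners; N3-C4 is 1.78 Å long (bond order 0.85), N8-C7 is 1.62 Å long (0.96). The point at 74% of that stretch is not the path's end: its energy stands 56.0 kcal/mol above the minimum at the product end of the path. The calculation finds a -66.5 kcal/mol reaction energy in electronic energy between the minima at the two ends of the path at B3LYP-D3(BJ)/def2-SVP in the gas phase.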